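Notes on one swapped group. Start with the drawings. The 4-fluorophenyl member goes in as `Fc1ccc([C:5]#[N+:2][CH2-:8])cc1.COC(=O)C[C:9]#[CH:7]>>COC(=O)C[C:9]1=[CH:7][CH2:8][N:2]=[C:5]1c1ccc(F)cc1`, and the hydrogen member as `[CH:5]#[N+:2][CH2-:8].COC(=O)C[C:9]#[CH:7]>>COC(=O)C[C:9]1=[CH:7][CH2:8][N:2]=[CH:5]1`. In both, C5, N2 and C8 form a three-atom chain, with C8 as the methylene end. The alkyne is terminal: C7 carries a hydrogen, and C9 carries the methylene that leads to the methyl ester group. C5-C9 and C8-C7 are the two new bonds. Each product holds a five-membered ring.

The varied group stands on C5 itself, an atom that gains a bond: a 4-fluorophenyl ring in one member, a hydrogen in the other. The fluorine stands para to C5 on that ring.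

The forecaster reasoned that the ring would conjugate with the dipole and stabilise it before any bond forms. It expected the ring to stand in the way of the approach at C9. The forecaster argued that the ring would have to twist during that approach and give up conjugation on the way up. The forecaster thought the hydrogen member very reactive and open at both ends. The forecaster expected the hydrogen member to have the lower barrier, and it guessed the size of the gap.

Unless the sentence names something else, read every energy as electronic energy at ωB97M-V/def2-TZVP on geometries from B3LYP-D3(BJ)/def2-SVP in the gas phase and every barrier as measured from the separated molecules. On direction: the blind forecast that the hydrogen member would have the lower barrier does not hold: the barrier in electronic energy above the separated molecules at ωB97M-V/def2-TZVP//B3LYP-D3(BJ)/def2-SVP in the gas phase for the hydrogen member, 7.4 kcal/mol, is higher than that for the 4-fluorophenyl member, 5.9 kcal/mol. The blind forecast of 4.0 kcal/mol for the gap by which the hydrogen member would lie below the other, both barriers taken in electronic energy above the separated molecules at ωB97M-V/def2-TZVP//B3LYP-D3(BJ)/def2-SVP in the gas phase, came out 5.5 kcal/mol too large.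

Stated from one member to the other, the barrier in electronic energy above the separated molecules at ωB97M-V/def2-TZVP//B3LYP-D3(BJ)/def2-SVP in the gas phase of the 4-fluorophenyl member lies 1.5 kcal/mol below that of the hydrogen member.

Now the transition states. The group stands on C5. The bond to ask about is C5-C9, then C8-C7. Bond orders are Wiberg bond orders in the IAO basis and charges are IAO charges, at B3LYP-D3(BJ)/def2-SVP. C8-C7 and C5-C9 are about equally far along at the transition state of the 4-fluorophenyl member, and at the transition state of the hydrogen member, C8-C7 and C5-C9 are about equally far along. On the position along the path, the transition state is early in both members.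

Back on the atom that carries the group, the charge on C5 at the transition state of the hydrogen member, -0.13 e, is more negative than that at the transition state of the 4-fluorophenyl member, 0.03 e. Across the rest of the reacting atoms, the two members are about the same in the mean share of their change in bond order that the two forming bonds have made, the charge on C8, the charge on C9, the charge on C7 and the synchronicity, all at the transition state.

At the product end of the step, the reaction energy in electronic energy between the separate, relaxed molecules of the two sides at ωB97M-V/def2-TZVP//B3LYP-D3(BJ)/def2-SVP in the gas phase for the hydrogen member, -96.7 kcal/mol, and that for the 4-fluorophenyl member, -97.1 kcal/mol, are about the same.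

One last comparison for my own reference: the barrier in electronic energy above the separated molecules at B3LYP-D3(BJ)/def2-SVP in the gas phase for the 4-fluorophenyl member, 2.3 kcal/mol, is lower than that for the hydrogen member, 5.2 kcal/mol.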